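How high is the barrier for `COC(OC)[C:9]#[C:1][CH2:5][N+:2](C)(C)[O-:8]>>COC(OC)[C:9](=[C:1]=[CH2:5])[O:8][N:2](C)C`, and how much does that number depend on the level of theory?

Start with the bonds that have to change: C9-O8 forms and C5-N2 breaks. Now read the reactant, `COC([C:9]#[C:1][CH2:5][N+:2](C)(C)[O-:8])OC`, from its two ends. At one end, N2 carries two methyl groups and the negatively charged O8, and it is bonded to the methylene carbon C5. C5 sits on the triple bond C1-C9, and C9 carries the carbon with the two methoxy groups. In the product, `[CH2:5]=[C:1]=[C:9]([O:8][N:2](C)C)C(OC)OC`, the oxygen has moved its attachment to C9 and still holds the nitrogen, which has lost its link to C5. The formal charges on nitrogen and oxygen are gone. The carbon chain has also been rewritten: C1-C5 rises to a double bond, and the triple bond C9-C1 is drawn as a double bond in the product, giving an allene that ends in a methylene group.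

As drawn, from left to right, this step is a [2,3] shift of propargylamine N-oxides to O-allenyl hydroxylamines.

The saddle point and the minima on both sides were optimised at B3LYP-D3(BJ)/def2-SVP, and every other level here is a single point on those structures. That leaves some open questions. How high does the saddle point stand above the reactant? What do the other levels give for the same structures? And what happens to the energy of the product?

The setting, unless another is named: electronic energy, B3LYP-D3(BJ)/def2-SVP, the gas phase, with a barrier measured from the reactant at its lowest located minimum. For the geometry's own level, the calculation gives a barrier of 12.2 kcal/mol above the reactant at its lowest located minimum, in electronic energy at B3LYP-D3(BJ)/def2-SVP in the gas phase.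

Take a change of basis set next. A single point on the same structures yields a barrier of 12.7 kcal/mol above the reactant at its lowest located minimum, in electronic energy at B3LYP-D3(BJ)/6-31G(d)//B3LYP-D3(BJ)/def2-SVP in the gas phase. Two further levels differ from the geometry's own in both functional and basis set. The first of them comes out with a barrier of 18.2 kcal/mol above the reactant at its lowest located minimum, in electronic energy at PBE0-D3(BJ)/def2-TZVP//B3LYP-D3(BJ)/def2-SVP in the gas phase. The second arrives at a barrier of 23.2 kcal/mol above the reactant at its lowest located minimum, in electronic energy at M06-2X/6-311+G(d,p)//B3LYP-D3(BJ)/def2-SVP in the gas phase.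

Now the product side, taken in the same order. The geometry's own level assigns the step a reaction energy of -22.9 kcal/mol between the reactant and the product, each at its lowest located minimum, in electronic energy at B3LYP-D3(BJ)/def2-SVP in the gas phase. With the changed basis set, the step has a reaction energy of -21.2 kcal/mol between the reactant and the product, each at its lowest located minimum, in electronic energy at B3LYP-D3(BJ)/6-31G(d)//B3LYP-D3(BJ)/def2-SVP in the gas phase. The next single point provides a reaction energy of -16.1 kcal/mol between the reactant and the product, each at its lowest located minimum, in electronic energy at PBE0-D3(BJ)/def2-TZVP//B3LYP-D3(BJ)/def2-SVP in the gas phase. The last one provides a reaction energy of -14.4 kcal/mol between the reactant and the product, each at its lowest located minimum, in electronic energy at M06-2X/6-311+G(d,p)//B3LYP-D3(BJ)/def2-SVP in the gas phase.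

How far does each barrier lie from the one at the geometry's own level? Begin again with the change of basis set.

Going from B3LYP-D3(BJ)/def2-SVP to B3LYP-D3(BJ)/6-31G(d)//B3LYP-D3(BJ)/def2-SVP, in electronic energy in the gas phase, moves the barrier, counted from the reactant at its lowest located minimum, by 0.5 kcal/mol: the two values count as about the same.

Two comparisons remain, each against that same starting level.

Going from B3LYP-D3(BJ)/def2-SVP to PBE0-D3(BJ)/def2-TZVP//B3LYP-D3(BJ)/def2-SVP, in electronic energy in the gas phase, raises the barrier, counted from the reactant at its lowest located minimum, by 6.0 kcal/mol.

The last comparison takes the final level of the series.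

Going from B3LYP-D3(BJ)/def2-SVP to M06-2X/6-311+G(d,p)//B3LYP-D3(BJ)/def2-SVP, in electronic energy in the gas phase, raises the barrier, counted from the reactant at its lowest located minimum, by 11.0 kcal/mol.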